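When these two molecules close a ring, which carbon of the triple bond ends up on the nitrogen that carries the hydrogen?

Let's sharpen that into one pointed question: which end of the triple bond does that nitrogen take? We'll begin with the drawn structures and work forward from them.

One molecule is `[CH:6]#[N+:3][NH-:2]`. It is a chain of three heavy atoms: C6 carries one hydrogen and a triple bond to N3, N3 has the positive formal charge, and N2 carries a hydrogen and the negative formal charge. The other molecule is `C[C:8]#[C:4]c1ccco1`. Here C8 bears the methyl group, C4 bears the furan ring, and C4-C8 is the triple bond.

The two ends of the chain, C6 and N2, each need a carbon of that triple bond, and there are exactly two ways to pair them. On path 2, drawn as `[CH:6]#[N+:3][NH-:2].C[C:8]#[C:4]c1ccco1>>C[c:8]1[nH:2][n:3][cH:6][c:4]1-c1ccco1`, the new bonds are C6-C4 and N2-C8, and the product is `C[c:8]1[nH:2][n:3][cH:6][c:4]1-c1ccco1`, with the methyl-bearing carbon attached to N2. On path 1, drawn as `[CH:6]#[N+:3][NH-:2].C[C:8]#[C:4]c1ccco1>>C[c:8]1[cH:6][n:3][nH:2][c:4]1-c1ccco1`, the new bonds are C6-C8 and N2-C4, and the product is `C[c:8]1[cH:6][n:3][nH:2][c:4]1-c1ccco1`, with the furan-bearing carbon attached to N2. Each product has a five-membered ring, with the methyl group and the furan ring on neighbouring carbons.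

That leaves three things to ask. How far has each new bond come at the transition state? How high is each barrier? What can we say about how the two transition states compare?

Let's take the bonds to begin with. For their progress, bond orders are Wiberg bond orders in the IAO basis, at B3LYP-D3(BJ)/def2-SVP. On both paths the reacting atoms form a ring of five atoms at the transition state.

Look at path 2 now. Its optimised saddle point has 2.35 Å for C6-C4 and 2.42 Å for N2-C8 at the transition state of path 2. In bond order, C6-C4 stands at 16% of its change in bond order, and N2-C8 stands at 15% of its change in bond order.

Now turn to path 1, with the opposite pairing. Its saddle point has 2.33 Å for C6-C8 and 2.43 Å for N2-C4 at the transition state of path 1. In bond order, C6-C8 stands at 17% of its change in bond order, and N2-C4 stands at 15% of its change in bond order.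

Next come the energies, and here is the convention for them: unless something else is named, barriers are counted from the separated molecules and given in electronic energy, in the gas phase, at ωB97M-V/def2-TZVP//B3LYP-D3(BJ)/def2-SVP. Placing the two saddle points side by side, going from path 1 to path 2 lowers the barrier in electronic energy above the separated molecules at ωB97M-V/def2-TZVP//B3LYP-D3(BJ)/def2-SVP in the gas phase by 1.2 kcal/mol, from 10.6 kcal/mol to 9.4 kcal/mol. That brings us to the verdict on your question: path 2 is favoured over path 1, of the paths computed.

What about the two transition states themselves? Begin with where they stand along the reaction: the transition state is early in both paths.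

Which new bond has come further on each path? In the calculation, C6-C4 and N2-C8 are about equally far along at the transition state of path 2, and C6-C8 and N2-C4 are about equally far along at the transition state of path 1.

And how do the two products compare? The reaction energy in electronic energy between the separate, relaxed molecules of the two sides at ωB97M-V/def2-TZVP//B3LYP-D3(BJ)/def2-SVP in the gas phase on path 1, -110.0 kcal/mol, and that on path 2, -110.8 kcal/mol, are about the same.

One comparison remains, using the barriers from the method that gave the geometries: the barrier in electronic energy above the separated molecules at B3LYP-D3(BJ)/def2-SVP in the gas phase on path 1, 7.5 kcal/mol, and that on path 2, 6.6 kcal/mol, are about the same.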